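Notes to self on this one. Two bonds have to be made in `F/[CH:1]=[CH:3]/[CH:8]=[CH2:9].CC(=O)OC[CH:5]=[O:2]>>CC(=O)OC[C@H:5]1[C@@H:1](F)[CH:3]=[CH:8][CH2:9][O:2]1`: C1-C5 and C9-O2. The rest of the bookkeeping is read off the drawing. C1-C3 drops to a single bond, C8-C9 drops to a single bond, and C5-O2 drops to a single bond, while C3-C8 rises to a double bond. C1 carries the fluorine and C5 carries the acetoxymethyl group, and both end up as neighbours in a six-membered ring that contains O2. The transition state is endo, with the acetoxymethyl group as the reference, and its reacting atoms form a ring of six atoms.

The step drawn here, read from left to right, is a hetero-Diels-Alder reaction of a diene with a heterodienophile.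

What I want to pin down: how high is the barrier, counted from where, and how much does that number move when the level changes? And where does the step end up?

Convention before any energy: the level is ωB97M-V/def2-TZVP//B3LYP-D3(BJ)/def2-SVP in the gas phase, the energies are given in electronic energy and a barrier is counted from the separated molecules, unless something else is named. On that footing the step faces a barrier that comes to 24.1 kcal/mol above the separated molecules, in electronic energy at ωB97M-V/def2-TZVP//B3LYP-D3(BJ)/def2-SVP in the gas phase.

But the two partners also form a complex, and that gives a second place to start the count. From there the step shows a barrier that comes to 26.2 kcal/mol above the complex of the two partners, in electronic energy at ωB97M-V/def2-TZVP//B3LYP-D3(BJ)/def2-SVP in the gas phase.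

Now the gap between the two starting points, at the level of the geometries. Counted from the complex of the two partners the barrier in electronic energy at B3LYP-D3(BJ)/def2-SVP in the gas phase is 4.6 kcal/mol higher than counted from the separated molecules. Keep basis-set superposition in mind: with a double-zeta basis, partners that sit close use each other's basis functions, so the complex and the saddle point both come out a few kcal/mol too low relative to the separated molecules.

Next, keep the geometries and swap the level. The barrier in electronic energy above the separated molecules in the gas phase, always with the saddle point and the minima on both sides as optimised at B3LYP-D3(BJ)/def2-SVP, comes to 17.0 kcal/mol at B3LYP-D3(BJ)/def2-SVP, 23.9 kcal/mol at M06-2X/def2-TZVP, 19.8 kcal/mol at PBE0-D3(BJ)/def2-TZVP and 24.1 kcal/mol at ωB97M-V/def2-TZVP. Written as a shift, going from B3LYP-D3(BJ)/def2-SVP to M06-2X/def2-TZVP//B3LYP-D3(BJ)/def2-SVP, in electronic energy in the gas phase, raises the barrier, counted from the separated molecules, by 6.9 kcal/mol. In the same way, going from B3LYP-D3(BJ)/def2-SVP to PBE0-D3(BJ)/def2-TZVP//B3LYP-D3(BJ)/def2-SVP, in electronic energy in the gas phase, raises the barrier, counted from the separated molecules, by 2.8 kcal/mol.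

Now for where the step leads. The step has a reaction energy of -23.5 kcal/mol between the minima at the two ends of the path, in electronic energy at ωB97M-V/def2-TZVP//B3LYP-D3(BJ)/def2-SVP in the gas phase. The path shows a reaction energy of -21.2 kcal/mol between the minima at the two ends of the path, in electronic energy at B3LYP-D3(BJ)/def2-SVP in the gas phase.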